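The forecaster could see the two drawn reactants, the drawn product and the list of bonds that change, along with the method and the medium; it could see no energy, no length and no bond order. The reaction is `N[C:5](=O)[O:6]O.C[C:1](C)=[CH2:8]>>C[C:1](C)([O:6]O)[CH2:8][C:5](N)=O`. In the naming used below, partner A is `N[C:5](=O)[O:6]O`, which bears C5 and O6, and partner B is `[CH2:8]=[C:1](C)C`, which bears C1 and C8. As drawn, partner A carries an amino group and a carbonyl oxygen on C5, and O6 links C5 to a hydroxyl oxygen. Partner B carries two methyl groups on C1, while C8 is a methylene end. Two bonds form, C8-C5 and C1-O6, and one bond breaks, C5-O6. The four labelled atoms are joined in a ring of four at the transition state, and the product `C[C:1](C)([CH2:8][C:5](N)=O)[O:6]O` holds the hydroperoxy group on C1 and the amide group on C8.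

From these structures the forecaster reasoned that a ring of four atoms, in which a single bond is given up while two new ones are made, should be costly, because the orbitals could not all overlap well at once. It expected the substituents to ease the cost somewhat. The two methyl groups should steady positive character on C1, and the methylene end should act as the nucleophile toward the carbonyl carbon. The forecaster thought that the amino group would blunt the electrophilic character of C5, and it thought that O6 would leave C5 readily. The barrier was expected to come out above that of ordinary pericyclic additions and below that of an unpolarised addition of the same kind. On the geometry, the forecaster argued that the carbonyl carbon would rehybridise late, so the carbon-oxygen contact at C1 should be the closer of the two new contacts. The carbon-carbon contact was expected to be the longer one. The forecaster judged that a partly stretched breaking bond beside partly made forming bonds should give a central transition state.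

The geometry comes up for inspection at the saddle point, which is identified by a single imaginary frequency of 548i cm-1. The optimised structure has C8-C5 measuring 1.85 Å at the transition state. For this carbon-carbon contact, the forecast of 2.15 Å for C8-C5 was 0.30 Å too long. The same bond ends as C8-C5 measuring 1.52 Å at the product end of the path. The second new contact appears as C1-O6 measuring 2.15 Å at the transition state. The forecast of 2.05 Å for C1-O6 was 0.10 Å too short, which counts as a hit. Even so, the guess that C1-O6 would be the closer of the two new contacts does not hold: it is the longer one. In the product this bond is found as C1-O6 measuring 1.43 Å at the product end of the path. The bond that is given up starts as C5-O6 measuring 1.36 Å at the reactant end of the path and is found as C5-O6 measuring 1.59 Å at the transition state.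

The cost of reaching this geometry is the next question, and a convention is needed: what follows is electronic energy at ωB97M-V/def2-TZVP on geometries from B3LYP-D3(BJ)/def2-SVP in the gas phase wherever nothing else is named, with each barrier counted from the separated molecules. On the level of the geometry itself the climb comes out as a 43.3 kcal/mol barrier in electronic energy above the separated molecules at B3LYP-D3(BJ)/def2-SVP in the gas phase. That energy can be divided between the two molecules. The calculation assigns 48.6 kcal/mol of electronic energy to distort partner A into its transition-state shape at B3LYP-D3(BJ)/def2-SVP in the gas phase. For the alkene it assigns 12.3 kcal/mol of electronic energy to distort partner B into its transition-state shape at B3LYP-D3(BJ)/def2-SVP in the gas phase. Against these stands an electronic interaction energy of -17.5 kcal/mol between the two distorted partners at the transition state at B3LYP-D3(BJ)/def2-SVP in the gas phase. The single-point energy then yields a 48.1 kcal/mol barrier in electronic energy above the separated molecules at ωB97M-V/def2-TZVP//B3LYP-D3(BJ)/def2-SVP in the gas phase. Regarding that height, the blind forecast of 44.0 kcal/mol for the barrier in electronic energy above the separated molecules at ωB97M-V/def2-TZVP//B3LYP-D3(BJ)/def2-SVP in the gas phase was 4.1 kcal/mol too low.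

What remains is how far each bond has travelled when the saddle point is reached. For this, the bond orders are of Wiberg's kind, in the IAO basis and the charges are IAO charges, at B3LYP-D3(BJ)/def2-SVP. In these terms, C8-C5 has covered 55% of the way to its product bond order at the transition state, and C1-O6 has covered 22% of the way to its product bond order. For the bond that breaks, C5-O6 has covered 36% of the way to its product bond order. On average the three forming and breaking bonds stand at 38% of their change in bond order. As to where on the path the saddle point lies, the blind forecast that the transition state would be central does not hold: this is an early transition state.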